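What does `CC(=O)N(C)c1cccc[c:6]1-[c:5]1[n:3][o:4][c:9](=O)[o:7]1>>CC(=O)N(C)c1cccc[c:6]1[N:3]=[C:5]=[O:7].O=[C:9]=[O:4]` have to do to its bonds, and how high is the barrier of that step?

One bond has to be made, C6-N3, and three have to be broken: C6-C5, N3-O4 and C9-O7. Let us take the left side of the arrow slowly. The five-membered ring as drawn runs from C5 to N3, on to O4, on to C9, on to O7 and back to C5, with a carbonyl oxygen outside the ring on C9. C5 is joined to C6, a member of a six-membered carbon ring. The carbon next to C6 in that ring carries an amide nitrogen with a methyl group and an acetyl group, and that group comes through the arrow as drawn.

Now follow each atom to the right side. On the left, N3 is bonded to C5 and O4; on the right, it is bonded to C5 and C6. C6 starts on C5 and ends on N3, the neighbouring atom. O7 is bonded to C5 and C9 on the left, and to C5 alone on the right, where C5-O7 rises to a double bond. N3, C5 and O7 are then the three atoms of the isocyanate group on C6. O4 is bonded to N3 and C9 on the left, and to C9 alone on the right, where O4-C9 rises to a double bond. C9 and O4, with the carbonyl oxygen, leave as carbon dioxide. Two of the ring bonds break, N3-O4 and C9-O7, so the ring opens in two places and the right side has two molecules where the left side has one. All of these changes belong to the same step.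

Each number in a solvent rests on single points at the gas-phase geometries, in electronic energy at B3LYP-D3(BJ)/def2-SVP, and is set against the gas phase; the barrier is counted from the minimum at the reactant end of the path; up to 0.5 kcal/mol counts as about the same. For the step as drawn, the calculation finds a barrier of 40.0 kcal/mol in the gas phase. Acetonitrile raises the barrier by 0.4 kcal/mol in the conductor-like model and raises it by 0.1 kcal/mol in SMD: both count as about the same as in the gas phase. Toluene raises the barrier by 0.2 kcal/mol in the conductor-like model and lowers it by 0.1 kcal/mol in SMD: both count as about the same as in the gas phase. In the conductor-like model the barrier comes out about the same in acetonitrile and in toluene: 0.2 kcal/mol apart. The charges are IAO charges. The labelled atoms are C6 of the carbon ring and the ring atoms C5, N3, O4, C9 and O7, and at them C6-N3 forms, C6-C5, N3-O4 and C9-O7 break, and C5-O7 and O4-C9 rise to double bonds. At the transition state the labelled atoms bear 0.38 e more charge, signs aside, than at the reactant end of the path. Take 100 steps computed alike whose labelled atoms bear over 0.10 e more charge, signs aside, at the transition state: acetonitrile in the conductor-like model lowers the barrier in 62 of them, leaves it about the same in 21 and raises it in 17; this step is among the 21 with about the same barrier; in SMD acetonitrile leaves this step's barrier about the same.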